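Student: When this chain of three nitrogens meets the terminal alkyne, in which two ways can the ring close, and how do the two ways compare?

Tutor: Let us begin with what the drawing tells us. In `C/[N:1]=[N+:3](\C)[N-:9]C(=O)C(F)(F)F` three nitrogens stand in a row. N1 carries a methyl group and has a double bond to N3. N3, in the middle, carries a second methyl group and the formal positive charge. N9, at the other end of the chain, carries the formal negative charge and the trifluoroacetyl group. The two ends of the chain are plainly different. The alkyne `CC(C)[C:5]#[CH:4]` has two different ends as well: C4 is the terminal carbon with its hydrogen, and C5 carries the isopropyl group.

Two ends can meet two ends in two ways, and that is the fork. Path 1 forms N1-C4 and N9-C5, and it puts the trifluoroacetyl nitrogen beside the carbon with the isopropyl group: `CC(C)[C:5]1=[CH:4][N:1](C)[N:3](C)[N:9]1C(=O)C(F)(F)F`. Path 2 forms N1-C5 and N9-C4, and it puts that nitrogen beside the carbon with the hydrogen: `CC(C)[C:5]1=[CH:4][N:9](C(=O)C(F)(F)F)[N:3](C)[N:1]1C`. On either path N3 gains no new bond, N1-N3 drops to a single bond and C4-C5 drops to a double bond. Each product holds a five-membered ring of the same five atoms, and the two differ only in how the groups are placed around it.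

That leaves three open questions. How far have the new bonds come at each transition state? How evenly do they share the work? And how high is each barrier?

We need a yardstick for the first two, and here it is: by bond order is meant the Wiberg bond order in the IAO basis, at B3LYP-D3(BJ)/def2-SVP.

Take path 1 and its pair of new bonds. In the calculation, N1-C4 has made 34% of its change in bond order at the transition state of path 1, and N9-C5 has made 26% of its change in bond order. On average the two forming bonds stand at 30% of their change in bond order, and the optimised structure has a synchronicity of 0.86 at the transition state of path 1.

Now turn to path 2, with the opposite pairing of ends. Here N1-C5 has made 31% of its change in bond order at the transition state of path 2, and N9-C4 has made 30% of its change in bond order. N1-C5 and N9-C4 are about equally far along at the transition state of path 2. On average the two forming bonds stand at 31% of their change in bond order at the transition state of path 2, and this structure comes with a synchronicity of 0.98 at the transition state of path 2.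

With both saddle points in view, we can ask about energies, and the convention comes in here: the level is ωB97M-V/def2-TZVP//B3LYP-D3(BJ)/def2-SVP in the gas phase and the energies are given in electronic energy, unless something else is named; a barrier is counted from the separated molecules. Setting the two paths side by side, going from path 1 to path 2 raises the barrier in electronic energy above the separated molecules at ωB97M-V/def2-TZVP//B3LYP-D3(BJ)/def2-SVP in the gas phase by 1.2 kcal/mol, from 11.3 kcal/mol to 12.5 kcal/mol. For this fork, path 1 is favoured over path 2, of the paths computed.

What sets the two transition states apart? Begin with how far each has travelled: the mean share of their change in bond order that the two forming bonds have made at the transition state of path 1, 30%, and that at the transition state of path 2, 31%, are about the same. Next, how evenly do the pairs of bonds move? Here the synchronicity at the transition state of path 1, 0.86, is smaller than that at the transition state of path 2, 0.98. And where do the saddle points lie along their paths? In the calculation, the transition state is early in both paths.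

The two products are different molecules, so we can ask how each stands against the starting pair. For the two ring products, the reaction energy in electronic energy between the separate, relaxed molecules of the two sides at ωB97M-V/def2-TZVP//B3LYP-D3(BJ)/def2-SVP in the gas phase on path 1, -63.3 kcal/mol, is lower than that on path 2, -61.8 kcal/mol. A final comparison comes from the method that produced the geometries: the barrier in electronic energy above the separated molecules at B3LYP-D3(BJ)/def2-SVP in the gas phase on path 1, 4.4 kcal/mol, is lower than that on path 2, 5.8 kcal/mol.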